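`FC(F)(F)Oc1cn[c:2]([N:8]=[N+:4]=[N-:5])[n:7]c1>>FC(F)(F)Oc1cn[c:2]2[n:8][n:4][n:5][n:7]2c1`

`c1ccc(-c2cn[c:2]([N:8]=[N+:4]=[N-:5])[n:7]c2)cc1>>c1ccc(-c2cn[c:2]3[n:8][n:4][n:5][n:7]3c2)cc1`

The pair shown is made of two reactions of a single class: from left to right as drawn, an azide-tetrazole ring closure each time.

The single change between the two structures is one substituent: a trifluoromethoxy group in the trifluoromethoxy member, a phenyl group in the phenyl member. On the left-hand side of each reaction stands a six-membered ring with two ring nitrogens, N7 and an unlabelled one, and both of these flank C2. C2 carries the azide chain N8, N4, N5, with N8 bonded to C2, a positive formal charge on N4 and a negative one on N5. On the right-hand side of each reaction stands a bicyclic molecule: a new five-membered ring of C2, N8, N4, N5 and N7 has appeared, C2 and N7 belong to both rings, and the formal charges are gone. The right-hand side has one bond that the left-hand side lacks, N7-N5, and it closes that ring. No bond is gone. C2-N8, drawn single on the left-hand side, gains double-bond character in the new ring. The changed group is attached, through its oxygen in the trifluoromethoxy member and through a phenyl carbon in the phenyl member, to the same ring carbon on both sides. That carbon bears none of the changing bonds and is next to no atom with a changing bond: one unlabelled ring carbon stands between it and N7, and it lies three ring bonds from C2 in either direction.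

In the solvent model no structure is relaxed again: reactants and products stand as optimised in the gas phase; a difference of 1.0 kcal/mol or less is too close to call; above that, the lower reaction energy is the more negative or less positive one; the reaction energies compared are electronic ones, from the single level B3LYP-D3(BJ)/def2-SVP; both reaction energies are defined alike: the difference between the reactant and the product, each at its lowest located minimum, with the left-hand side subtracted.

The trifluoromethoxy member has a reaction energy of 8.2 kcal/mol in the gas phase, the phenyl member one of 6.1 kcal/mol; the two differ by 2.1 kcal/mol, with the phenyl member the lower.

In a conductor-like polarizable continuum model of toluene the trifluoromethoxy member shows a reaction energy of 5.1 kcal/mol, the phenyl member one of 2.9 kcal/mol: the phenyl member is lower in reaction energy by 2.2 kcal/mol.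

The difference, the phenyl member's reaction energy less the trifluoromethoxy member's, is what a formal exchange would cost or give: the phenyl member's reaction forwards together with the trifluoromethoxy member's backwards.

Between the gas phase and the conductor-like model of toluene the shifts in reaction energy are -3.1 kcal/mol for the trifluoromethoxy member, -3.2 kcal/mol for the phenyl member; with its sign, the difference is -2.1 kcal/mol before and -2.2 kcal/mol after the change, 0.1 kcal/mol apart.

Within the class (217 counted pairs from 176 reactions), by size, reaction energies shift by 3.1 kcal/mol in the median and differences change by 0.2 kcal/mol; eight in ten differences change by no more than 0.4 kcal/mol; 57 pairs can be ranked in the gas phase, and in the conductor-like model of toluene the ranking is unchanged in 47, reversed in none and lost, as too close, in 10; that count includes this pair.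

On a further pair from this class, the difference in the gas phase serves as the estimate in the conductor-like model of toluene, to within 0.4 kcal/mol eight times out of ten; of the 57 ranked pairs the ranking survives in 47; single reaction energies are shifted at least twice as much, 3.1 kcal/mol against 0.2 kcal/mol in the median; the 0.4 kcal/mol reflects how the differences scatter, not how accurate the continuum model is.

This pair: a change of 0.1 kcal/mol in the difference, within the 0.4 kcal/mol that covers eight pairs in ten; in the gas phase as in the conductor-like model of toluene, the lower reaction energy belongs to the phenyl member.

How often such an estimate holds was counted on some computed cases of the class; for further cases it may hold less often.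

The gas-phase reaction energies are better taken from ωB97M-V/def2-TZVP, which on the same geometries gives +3.1 kcal/mol for the trifluoromethoxy member and +0.7 kcal/mol for the phenyl member. In toluene that makes -2.5 kcal/mol for the phenyl member, which is downhill, not uphill.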